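The bonds to be made and broken are read from the labels of `c1ccc(O[C:6](/[CH:3]=[CH:9]\[CH:8]=[CH2:4])=[CH2:5])cc1>>c1ccc(O[C:6]2=[CH:3][CH:9]=[CH:8][CH2:4][CH2:5]2)cc1`: C4-C5 is the one bond that forms, and no bond breaks outright. As drawn, from left to right, this step is a 6 pi electrocyclic ring closure. The reactant is an open chain of six carbons, running C5, C6, C3, C9, C8, C4, with three double bonds in alternation: one joins C5 and C6, one joins C3 and C9, and one joins C8 and C4. Single bonds link C6 to C3 and C9 to C8. The two ends of the chain, C5 and C4, are unsubstituted methylene groups, each bearing two hydrogens. C3, C9 and C8 each bear one hydrogen. C6 is the one substituted carbon of the chain: besides C5 and C3 it carries an oxygen, and that oxygen is bonded to a phenyl ring, which makes the substituent a phenoxy group. The central double bond, C9-C3, is drawn with C6 and C8 on the same side. In the step, the two chain ends are joined by C4-C5. C4-C8, C9-C3 and C6-C5 each drop to a single bond. C8-C9 rises to a double bond, and C3-C6 rises to a double bond. The oxygen and the phenyl ring keep their bonds as drawn. The product is a ring of six carbons with two double bonds. C4 and C5 are now methylene groups in that ring, and C6 keeps its phenoxy group. The geometries come from B3LYP-D3(BJ)/def2-SVP; the barriers, electronic energies in the gas phase, count from the reactant at its lowest located minimum. At B3LYP/def2-SVP this step's barrier is 29.6 kcal/mol, at B3LYP-D3(BJ)/def2-SVP 26.9 kcal/mol: a move by -2.7 kcal/mol. The class's own record, 171 steps computed alike: a median move of -1.5 kcal/mol, eight of ten from -3.3 kcal/mol to -1.0 kcal/mol: this step lies inside that span. Add the class's median to a barrier at B3LYP/def2-SVP: in eight of ten or more of these steps the sum lay within 1.8 kcal/mol of the barrier at B3LYP-D3(BJ)/def2-SVP; on a next step of the class allow for as much. On this step itself 29.6 kcal/mol with the median added gives 28.1 kcal/mol, 1.2 kcal/mol from the 26.9 kcal/mol at B3LYP-D3(BJ)/def2-SVP: within that allowance.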